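`CC(C)([C:6](C)=[O:5])[CH2:2][OH:1]`

Six atoms carry every change in this step: O1, C2, H2, C6, O5 and H1, and at the saddle point they form a ring of six atoms. The starting molecule is `CC(=O)C(C)(C)CO`, with labels `CC(C)([C:6](C)=[O:5])[CH2:2][OH:1]`. It holds a ketone carbon C6, doubly bonded to O5, and a hydroxymethyl group in which C2 bears H2 and O1 bears H1. A quaternary carbon with two methyl groups links C6 to C2.

What has to happen to reach `C[CH:6]([OH:5])C(C)(C)[CH:2]=[O:1]`? C2-H2 breaks and C6-H2 forms, so this hydrogen passes from carbon to carbon. O1-H1 breaks and O5-H1 forms, so the other hydrogen passes from oxygen to oxygen. C2-O1 rises to a double bond, and C6-O5 drops to a single bond. The alcohol end becomes an aldehyde, and the ketone end becomes an alcohol.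

The saddle point and the minima on both sides of it were optimised at B3LYP-D3(BJ)/def2-SVP in the gas phase. Every other level here is a single point on those structures.

A sceptic now asks two things. How high is the climb to this ring? And how does that number stand when the level is changed? Before any energy, the convention must be fixed: unless something else is named, an energy here is an electronic energy at B3LYP-D3(BJ)/def2-SVP in the gas phase, and a barrier is counted from the minimum at the reactant end of the path.

For the barriers, with the saddle point and the minima on both sides kept as optimised at B3LYP-D3(BJ)/def2-SVP, the barrier in electronic energy above the minimum at the reactant end of the path in the gas phase comes to 53.4 kcal/mol at B3LYP-D3(BJ)/def2-SVP, 53.3 kcal/mol at B3LYP/def2-SVP and 56.7 kcal/mol at M06-2X/def2-TZVP.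

What does the same set of structures say about the two ends of the path? At the geometry's own level the step has a reaction energy of 4.1 kcal/mol in electronic energy between the minima at the two ends of the path at B3LYP-D3(BJ)/def2-SVP in the gas phase. The first single point yields a reaction energy of 4.3 kcal/mol in electronic energy between the minima at the two ends of the path at B3LYP/def2-SVP//B3LYP-D3(BJ)/def2-SVP in the gas phase. The second single point yields a reaction energy of 3.8 kcal/mol in electronic energy between the minima at the two ends of the path at M06-2X/def2-TZVP//B3LYP-D3(BJ)/def2-SVP in the gas phase.

What remains is the size of each shift against the geometry's own level, taken in the same order of levels. For the first, in electronic energy in the gas phase, the change from B3LYP-D3(BJ)/def2-SVP to B3LYP/def2-SVP//B3LYP-D3(BJ)/def2-SVP moves the barrier, counted from the minimum at the reactant end of the path, by 0.1 kcal/mol, which counts as about the same. For the second, in electronic energy in the gas phase, the change from B3LYP-D3(BJ)/def2-SVP to M06-2X/def2-TZVP//B3LYP-D3(BJ)/def2-SVP raises the barrier, counted from the minimum at the reactant end of the path, by 3.3 kcal/mol.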